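Notes on a pair of rearrangements, for my own later use.

`Brc1ccc(/[CH:5]=[CH:9]\[CH2:4][O:8][CH:6]=[CH2:3])cc1>>Brc1ccc([C@@H:5]([CH2:3][CH:6]=[O:8])[CH:9]=[CH2:4])cc1`

`N#CC/[CH:5]=[CH:9]\[CH2:4][O:8][CH:6]=[CH2:3]>>N#CC[C@@H:5]([CH2:3][CH:6]=[O:8])[CH:9]=[CH2:4]`

One class holds both reactions shown: taken from left to right as drawn, either one is a Claisen-type [3,3]-sigmatropic rearrangement of an allyl vinyl or allyl aryl ether, sulfide or amine.

The same six labelled atoms react in the 4-bromophenyl member and the cyanomethyl member: C3, C6, O8, C4, C9 and C5. On the left-hand side of each reaction stands an open-chain ether. O8 carries a vinyl unit through C6, with C3 as its methylene end, and an allyl unit through C4, with the C9-C5 double bond beyond it. On the right-hand side stands an open-chain aldehyde that also carries a terminal alkene. C3-C5 is the new bond, and O8-C4 breaks. C6-O8 rises to a double bond, the aldehyde carbonyl. C4-C9 rises to a double bond, with C4 as the new methylene end. C3-C6 drops to a single bond, and C9-C5 drops to a single bond.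

The one changed group sits directly on C5, an atom whose bonds change. On the left-hand side C5 is an alkene carbon bearing that group; on the right-hand side it is a saturated carbon bonded to the group, C3, C9 and hydrogen. In the 4-bromophenyl member a benzene ring is bonded to C5, with the bromine further off, on the opposite ring carbon. In the cyanomethyl member a methylene is bonded to C5, with the cyano group one atom further off.

Neither the kind of energy nor the level changes: each number is an electronic reaction energy at B3LYP-D3(BJ)/def2-SVP; lower means further towards the negative; at 1.0 kcal/mol or less apart, two reaction energies are too close to call; structures are not part of the comparison: reactants and products are the gas-phase ones in both media; a reaction energy is, for both members, the difference between the reactant and the product, each at its lowest located minimum, left-hand side subtracted from right-hand side. In the gas phase the 4-bromophenyl member shows a reaction energy of -13.7 kcal/mol, the cyanomethyl member one of -19.4 kcal/mol: the cyanomethyl member is lower in reaction energy by 5.7 kcal/mol. In a conductor-like polarizable continuum model of acetonitrile the reaction energy of the 4-bromophenyl member is -15.0 kcal/mol and that of the cyanomethyl member -19.9 kcal/mol; the two differ by 4.9 kcal/mol, with the cyanomethyl member the lower. On paper, the cyanomethyl member's reaction forwards and the 4-bromophenyl member's backwards add up to an exchange, whose energy is the cyanomethyl member's reaction energy less the 4-bromophenyl member's. The 4-bromophenyl member's reaction energy shifts by -1.3 kcal/mol between the gas phase and the conductor-like model of acetonitrile; the cyanomethyl member's shifts by -0.5 kcal/mol; the difference was -5.7 kcal/mol and becomes -4.9 kcal/mol: a change of 0.8 kcal/mol. In this class, where 1,477 pairs of 1,515 reactions are counted, this change of medium shifts a reaction energy by 1.1 kcal/mol and the difference within a pair by 0.5 kcal/mol, median sizes; in eight pairs out of ten the difference changes by at most 1.1 kcal/mol; a lower member is named in the gas phase in 1,083 pairs; in the conductor-like model of acetonitrile that member stays lower in 952, gives way in none, and the call is too close in 131; that count includes this pair. If a further pair from the class is to be judged, take the difference in the conductor-like model of acetonitrile to be its value in the gas phase: within 1.1 kcal/mol of that value eight times out of ten; in 952 of the 1,083 ranked pairs the lower member stays the same; for a single reaction energy the median shift is 1.1 kcal/mol, two times the difference's 0.5 kcal/mol or more; the counts compare one setting with the other and give no verdict on the continuum model. For this pair the rule is off by 0.8 kcal/mol, a miss within the 1.1 kcal/mol that covers eight pairs in ten; and the cyanomethyl member keeps the lower reaction energy from the gas phase to the conductor-like model of acetonitrile.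

How often such an estimate holds was counted on some computed cases of the class; for further cases it may hold less often.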